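The question is which bonds change in the step `COc1ccc([C:1](=[O:2])/[CH:8]=[C:3](/C)[O:7][CH:6]=O)cc1>>COc1ccc(/[C:1]([O:2][CH:6]=O)=[CH:8]/[C:3](C)=[O:7])cc1`, and how high its barrier is.

The reacting atoms can be read off the reactant `COc1ccc([C:1](=[O:2])/[CH:8]=[C:3](/C)[O:7][CH:6]=O)cc1`. C1 is a ketone carbon: it bears a phenyl ring with a methoxy group para to C1, a double bond to O2 and a single bond to C8. C8 bears one hydrogen and a double bond to C3. C3 bears a methyl group and O7. O7 is the ester oxygen, joined to C6, the carbon of a formyl group, which bears one hydrogen and its own carbonyl oxygen. As drawn, C1 and O7 stand on the same side of the C8-C3 double bond.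

The step drawn here, read from left to right, is a 1,5-shift of an acyl group between the two oxygens of an enol ester of a 1,3-dicarbonyl compound.

Here the acyl group is the formyl group, with C6 as its carbon, and the two oxygens are O2 and O7. Five atoms lead from one to the other: O2, C1, C8, C3, O7. One bond forms, O2-C6, and one breaks, O7-C6. C1-C8 rises to a double bond and C3-O7 rises to a double bond, while O2-C1 drops to a single bond and C8-C3 drops to a single bond. The methyl group, the aryl group and the hydrogens on C6 and C8 stay on their atoms.

The product `COc1ccc(/[C:1](=[CH:8]/[C:3](C)=[O:7])[O:2][CH:6]=O)cc1` is new in two places: O2 now carries the formyl group, and C3 is a ketone carbon. As drawn, C3 and O2 stand on the same side of the new double bond at C1.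

Counted from the reactant at its lowest located minimum: electronic energies, gas phase, geometries from B3LYP-D3(BJ)/def2-SVP throughout. -0.4 kcal/mol: by so much this step's barrier moves from B3LYP-D3(BJ)/def2-SVP, 9.9 kcal/mol, to B3LYP-D3(BJ)/def2-TZVP, 9.5 kcal/mol. Among the 160 steps of its class computed alike the median move is -0.1 kcal/mol; between -0.5 kcal/mol and +0.7 kcal/mol lie eight of ten: this step lies inside that span. Between B3LYP-D3(BJ)/def2-SVP and B3LYP-D3(BJ)/def2-TZVP the class's median move is small, -0.1 kcal/mol: on a next step of this class computed alike it is the allowance that counts: 0.8 kcal/mol around the barrier at B3LYP-D3(BJ)/def2-SVP with the median added, as in eight of ten or more of these steps. This step's own sum, 9.8 kcal/mol, misses its barrier at B3LYP-D3(BJ)/def2-TZVP by 0.3 kcal/mol: within the allowance.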